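Notes to self on the allyl cyanate shift, forecast against calculation.

The forecaster thought at once of a sigmatropic shift of a cyanate ester to an isocyanate through a cyclic array. The starting material is `C=C[C@H](OC#N)c1cccc(Cl)c1` and the product is `O=C=NC/C=C/c1cccc(Cl)c1`. With labels the whole change is `Clc1cccc([C@H:3]([CH:8]=[CH2:6])[O:2][C:1]#[N:7])c1>>Clc1cccc(/[CH:3]=[CH:8]/[CH2:6][N:7]=[C:1]=[O:2])c1`. Reading the drawings: O2-C3 breaks, and N7-C6 forms at the other end of the allyl unit. C3-C8 rises to a double bond, and C8-C6 drops to a single bond. C1-O2 rises to a double bond, and N7-C1 drops from a triple to a double bond, so the atoms O2, C1 and N7 end up as the isocyanate group. C3 carries the chlorophenyl ring, so the alkene of the product stands next to that ring. The reacting atoms form a ring of six atoms at the saddle point.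

Now the forecaster's reasoning, kept short. It reasoned that the isocyanate side should lie well below the cyanate side in energy, which should pull the transition state toward the reactant. The forecaster argued that the cyclic array would still demand real progress in both bonds, so it expected a central transition state. The forecaster thought that the benzylic position of C3 should help the carbon-oxygen bond to go somewhat ahead of the carbon-nitrogen bond. From that it expected an elongated O2-C3 and an N7-C6 distance somewhat greater than that. For the barrier, the forecaster reasoned that cyclic transition states of this kind should be easy to reach, and that the aryl group on C3 should ease things further. The chlorine was thought to matter only slightly. It guessed a barrier suited to a rearrangement that would run near ambient temperature.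

On to the calculation, geometry to begin with. The breaking bond starts with O2-C3 measuring 1.48 Å at the reactant end of the path. The optimised saddle point has O2-C3 measuring 1.99 Å at the transition state. The forecast of 2.05 Å for O2-C3 is 0.06 Å longer than the calculated value and counts as a hit. The other end of the ring is next: the saddle point shows N7-C6 measuring 2.66 Å, and the finished bond comes out with N7-C6 measuring 1.44 Å at the product end of the path. For this distance, the blind forecast of 2.20 Å for N7-C6 at the transition state is 0.46 Å shorter than the calculated value.

How far has each bond come? A convention to fix here: charges are IAO charges and bond orders are Wiberg bond orders in the IAO basis, at B3LYP-D3(BJ)/def2-SVP. In the calculation the two ends of the ring have an O2-C3 bond order of 0.36 at the transition state and an N7-C6 bond order of 0.11. Put as progress, O2-C3 stands at 57% of its change in bond order, while N7-C6 stands at 11% of its change in bond order. The calculation also finds that along the path O2-C3 changes before N7-C6, and the path runs in one stage. The allyl carbons show a C3-C8 bond order of 1.26 at the transition state and a C8-C6 bond order of 1.70. Inside the cyanate group I note a C1-O2 bond order of 1.46 and an N7-C1 bond order of 2.46. As one figure for the two ends, on average the two forming and breaking bonds stand at 34% of their change in bond order. Where on the path does that put the saddle point? The blind forecast that the transition state would be central does not hold: this is an early transition state.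

Charges, for my own later reference, each atom at both points. Oxygen goes from O2 with a charge of -0.30 e at the reactant end of the path to O2 with a charge of -0.40 e at the transition state. Nitrogen goes from N7 with a charge of -0.31 e at the reactant end of the path to N7 with a charge of -0.40 e at the transition state. The benzylic carbon goes from C3 with a charge of 0.10 e at the reactant end of the path to C3 with a charge of 0.05 e at the transition state.

Energies come at the end. The convention: barriers are counted from the reactant at its lowest located minimum; unless something else is named they are given in free energy (low modes after Grimme, 1 atm), in the gas phase, at ωB97X-D/def2-TZVP//B3LYP-D3(BJ)/def2-SVP. The computed thermodynamics of the step are a reaction energy of -32.0 kcal/mol in free energy (low modes after Grimme, 1 atm) between the separate, relaxed molecules of the two sides at ωB97X-D/def2-TZVP//B3LYP-D3(BJ)/def2-SVP in the gas phase. The medium was probed too: going from the gas phase to the SMD (solvation model based on density) continuum model of toluene at B3LYP-D3(BJ)/def2-SVP, in electronic energy, lowers the barrier, counted from the reactant at its lowest located minimum, by 2.2 kcal/mol. Likewise, going from the gas phase to the SMD (solvation model based on density) continuum model of acetonitrile at B3LYP-D3(BJ)/def2-SVP, in electronic energy, lowers the barrier, counted from the reactant at its lowest located minimum, by 4.0 kcal/mol. Other functionals on the same geometry are worth keeping in the notes, for instance a barrier of 9.4 kcal/mol in free energy (low modes after Grimme, 1 atm) above the reactant at its lowest located minimum at B3LYP-D3(BJ)/def2-SVP in the gas phase. Another entry is a barrier of 10.7 kcal/mol in free energy (low modes after Grimme, 1 atm) above the reactant at its lowest located minimum at PBE0-D3(BJ)/def2-TZVP//B3LYP-D3(BJ)/def2-SVP in the gas phase. The reference value for the climb out of the cyanate is a barrier of 14.1 kcal/mol in free energy (low modes after Grimme, 1 atm) above the reactant at its lowest located minimum at ωB97X-D/def2-TZVP//B3LYP-D3(BJ)/def2-SVP in the gas phase. The blind forecast of 19.0 kcal/mol for the barrier in free energy (low modes after Grimme, 1 atm) above the reactant at its lowest located minimum at ωB97X-D/def2-TZVP//B3LYP-D3(BJ)/def2-SVP in the gas phase lies 4.9 kcal/mol over the calculated value.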